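Which bonds have to be made and broken, named by their atom labels, in `CO[C:5](C(=[OH+])[C:1](OC)=[CH2:8])=[CH2:9]>>CO[C+:5]1C(O)=[C:1](OC)[CH2:8][CH2:9]1`?

The step drawn here, read from left to right, is a Nazarov cyclisation.

C9-C8 forms. C9-C5 drops to a single bond, and C1-C8 drops to a single bond. These three are the changes between labelled atoms, and they can be read from the two structures. The reactant is one open-chain cation with a backbone of five carbons: C8, C1, an unlabelled central carbon, C5 and C9. The central carbon carries a double bond to an oxygen, and that oxygen bears one hydrogen and the positive charge as drawn. C1 stands on one side of the central carbon and C5 on the other. Each of these two carbons bears a methoxy group and a double bond to a methylene end: C8 on C1, C9 on C5. The two arms are drawn alike, and only the labels tell them apart. C8 and C9, the two atoms that become bonded, are the termini of the backbone, and each carries two hydrogens and nothing else. The product is again one cation, and what is new in it is a five-membered ring made up of C5, the central carbon, C1, C8 and C9. The two former methylene ends now stand in that ring as neighbouring ring methylene groups. C5 bears its methoxy group and the positive charge as drawn. The central carbon bears a hydroxyl group and a double bond to C1, and C1 bears its methoxy group.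

Counted from the reactant at its lowest located minimum; in this class one molecule passes through the saddle point; all at B3LYP-D3(BJ)/def2-SVP in the gas phase, the geometries and harmonic frequencies too.

Zero-point energy is what a molecule's vibrations keep at absolute zero; a barrier takes in its change from starting point to saddle point.

17.2 kcal/mol in electronic energy, 16.6 kcal/mol with zero-point energy: a correction of -0.6 kcal/mol.

Over 133 counted reactions of the class: a median of -0.8 kcal/mol, -1.0 kcal/mol to -0.5 kcal/mol for four in five.

Among these reactions a correction of -0.8 kcal/mol brought the electronic barrier to the one with zero-point energy, within a margin of 0.3 kcal/mol, in at least four cases in five.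

17.2 kcal/mol less 0.8 kcal/mol leaves 16.4 kcal/mol; computed: 16.6 kcal/mol; the gap, 0.2 kcal/mol, lies inside the margin.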